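In `Cl[C:6]1=[C:4](C2CCCC2)[C@H:8]2CC[C@@H:7]1[C:3]2=[O:1]>>[O+:1]#[C-:3].Cl[C:6]1=[CH:7]CC[CH:8]=[C:4]1C1CCCC1`, do the two bonds that hold the carbonyl carbon in its bridge let go at once, or does one go while the other stays?

Start from the drawing. The ketone is bicyclic: a six-membered ring made of C7, C6, C4, C8 and two methylene carbons is spanned by the carbonyl carbon C3, which is bonded to C7 and to C8. Each of those two ring atoms carries one hydrogen. C6 bears the chlorine, C4 bears the cyclopentyl group, and C6 and C4 share the double bond of the ring.

The step drawn here, read from left to right, is a cheletropic loss of carbon monoxide from a cyclic ketone to a diene.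

Two bonds break, C7-C3 and C8-C3. The drawn products ask for more in the ring: C7-C6 rises to a double bond, C4-C8 rises to a double bond, and C6-C4 drops to a single bond. C3-O1 ends as the triple bond of carbon monoxide. The two breaking bonds sit on different sides of the ring: C7 is bonded to the carbon with the chlorine, C8 to the carbon with the cyclopentyl group. Does that difference show at the saddle point? How long are the two bonds there, and how far has each come?

The ketone has a C7-C3 distance of 1.55 Å at the reactant end of the path and a C8-C3 distance of 1.54 Å. The optimised saddle point has 2.11 Å for C7-C3 and 2.09 Å for C8-C3 at the transition state. Bond orders are Wiberg bond orders in the IAO basis and charges are IAO charges, at B3LYP-D3(BJ)/def2-SVP. The bond order of C7-C3 at the transition state, 0.39, and that of C8-C3, 0.40, are about the same. C7-C3 has covered 57% of the way to its product bond order at the transition state, and C8-C3 has covered 56% of the way to its product bond order. At the transition state, C7-C3 and C8-C3 are about equally far along, and the calculation assigns the saddle point a synchronicity of 0.99 at the transition state. Along the path C7-C3 and C8-C3 change together, and the path has a single stage.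

Where between ketone and products does this structure lie? The saddle point is central. What has happened meanwhile in the ring? The saddle point carries C7-C6 with a bond order of 1.37 at the transition state and C4-C8 with a bond order of 1.36, next to C6-C4 with a bond order of 1.35. The departing unit has C3-O1 with a bond order of 2.22. And does the carbonyl carbon keep its charge on the way out? C3 carries 0.40 e on C3 at the reactant end of the path, and the saddle point puts 0.19 e on C3 at the transition state.

How high is the climb, and where does the step end? Unless something else is named, an energy here is a free energy (harmonic, 1 M) at ωB97M-V/def2-TZVP on geometries from B3LYP-D3(BJ)/def2-SVP in the gas phase and a barrier is counted from the minimum at the reactant end of the path. In the calculation, level after level on the same structures (the saddle point and the minima on both sides, from B3LYP-D3(BJ)/def2-SVP), the barrier in free energy (harmonic, 1 M) above the minimum at the reactant end of the path in the gas phase reads 32.5 kcal/mol at B3LYP-D3(BJ)/def2-SVP, 33.0 kcal/mol at B3LYP/6-31G(d), 34.7 kcal/mol at M06-2X/6-31G(d), 40.8 kcal/mol at ωB97X-D/def2-SVP and 36.6 kcal/mol at ωB97M-V/def2-TZVP. The step ends with a 1.6 kcal/mol reaction energy in free energy (harmonic, 1 M) between the minima at the two ends of the path at ωB97M-V/def2-TZVP//B3LYP-D3(BJ)/def2-SVP in the gas phase.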